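Let me start with what is drawn. The step is `COC(=O)[C:8](=[CH2:4])[CH2:2][N+:7](C)(C)[O-:3]>>COC(=O)[C:8]([CH2:4][O:3][N:7](C)C)=[CH2:2]`.

I read the left side atom by atom. C8 is an alkene carbon. It carries the ester group, a methyl ester. Its double bond goes to C4, a bare methylene end. Its third neighbour is C2, a methylene carbon bonded to N7. N7 carries two methyl groups and O3, with a formal plus charge on the nitrogen and a formal minus charge on the oxygen. The two charges sit on neighbouring atoms of one neutral molecule.

Now the right side. The formal charges are gone. C8 still carries the ester group, but its double bond now goes to C2. C4 is a methylene carbon bonded to C8 and O3. O3 stays on N7, and N7 keeps its two methyl groups.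

The step drawn here, read from left to right, is a [2,3]-Meisenheimer rearrangement of an allylic amine oxide.

C4-O3 forms and C2-N7 breaks. C8-C2 rises to a double bond, and C4-C8 drops to a single bond. The atoms run in a chain from O3 through N7, C2 and C8 to C4, and the new bond joins the two ends of that chain. C2 and C4 trade roles: on the left C2 carries the nitrogen and C4 the double bond, and on the right C4 carries the oxygen and C2 the double bond.

Two things stay open for me: where the transition state lies on this path, and how high it stands.

Now I need numbers. Here the level is B3LYP-D3(BJ)/def2-SVP in the gas phase, energies are told in electronic energy and a barrier is measured from the minimum at the reactant end of the path, save where something else is named. The charges are IAO charges and the bond orders are of Wiberg's kind, in the IAO basis.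

I look at C4 and O3, then at C2 and N7. 2% into the stretch of the path in which the bonds change, the electronic energy at B3LYP-D3(BJ)/def2-SVP in the gas phase stands at 4.0 kcal/mol above the minimum at the reactant end of the path; C4-O3 is 2.65 Å long (bond order 0.07), C2-N7 is 1.60 Å long (0.81).

Where does the transition state lie? The transition state comes at 46% of the stretch of the path in which the bonds change.

How far have the bond orders of C4-O3 and C2-N7 moved there? At the transition state the two forming and breaking bonds stand, on average, at 43% of their change in bond order; under 40% counts as early and over 60% as late, so it is central; the per cent of the stretch measures something else, the place on the way.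

How high does the path climb to reach it? In the calculation the climb comes out as a 9.6 kcal/mol barrier at B3LYP-D3(BJ)/def2-SVP in the gas phase, in electronic energy, above the minimum at the reactant end of the path. Beside it stands a 16.7 kcal/mol barrier at ωB97M-V/def2-TZVP//B3LYP-D3(BJ)/def2-SVP in the gas phase, in electronic energy, above the minimum at the reactant end of the path.

The path has a single stage.

I go on past the saddle point and look again at C4 and O3, then at C2 and N7. 97% into the stretch of the path in which the bonds change, the electronic energy at B3LYP-D3(BJ)/def2-SVP in the gas phase stands at 3.9 kcal/mol below the minimum at the reactant end of the path; C4-O3 is 1.47 Å long (bond order 0.90), C2-N7 is 2.59 Å long (0.05).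

The point at 97% of that stretch is not the path's end: its energy stands 9.8 kcal/mol above the minimum at the product end of the path. The calculation gives a reaction energy of -13.7 kcal/mol at B3LYP-D3(BJ)/def2-SVP in the gas phase, in electronic energy, between the minima at the two ends of the path.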